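Start at the reactant end of the path, before any bond has started to change. The step as drawn, labels on the reacting atoms: `Brc1ccc([C@H:3]2[CH2:5][CH:1]=[N:4]2)cc1>>Brc1ccc(/[CH:3]=[N:4]/[CH:1]=[CH2:5])cc1`. The step drawn here, read from left to right, is a four-electron ring opening of a 1-azetine.

Note to self: read the reactant slowly, atom by atom. `Brc1ccc([C@H:3]2[CH2:5][CH:1]=[N:4]2)cc1` contains a four-membered ring of three carbons and one nitrogen. Going round it, C3 is bonded to C5, C5 to C1, C1 to N4 by a double bond, and N4 back to C3 by a single bond. So the ring holds one double bond, and it lies between C1 and N4. C3 carries one hydrogen and the aryl group, a benzene ring with bromine para to the point of attachment. C3 is also the one stereocentre drawn in the reactant. C5 is a methylene group with two hydrogens, lying between C3 and C1. C1 carries one hydrogen. N4 carries no hydrogen and no substituent, just its two ring neighbours. So the aryl group sits directly on a reacting atom, C3, while the bromine sits on that benzene ring, outside the atoms that change.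

Now the other end. `[CH2:5]=[CH:1]/[N:4]=[CH:3]/c1ccc(Br)cc1` is an open chain, with the four-membered ring gone. Reading along it, the aryl group is on C3, C3 is double-bonded to N4, N4 is single-bonded to C1, C1 is double-bonded to C5, and C5 is a terminal methylene. The aryl group and C1 are drawn trans across the double bond between C3 and N4, and C3 is no longer a stereocentre.

Bond by bond, then. C5-C3 breaks, and this is the one bond lost outright; it is what opens the ring. N4-C3 rises to a double bond. C5-C1 rises to a double bond. C1-N4 drops to a single bond. No bond forms between atoms that were apart in the reactant, since the other three changes are all between neighbours that stay bonded. Hydrogen counts stay put on every labelled atom: one on C3, two on C5, one on C1, none on N4. The benzene ring and its bromine are drawn the same on both sides.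

At B3LYP-D3(BJ)/def2-SVP in the gas phase: electronic energies, counted from the minimum at the reactant end of the path; a bond's progress is the share made of its change in Wiberg bond order between the path's two ends. The barrier comes to 25.8 kcal/mol, the reaction energy to -13.5 kcal/mol. At the saddle point C5-C3 measures 2.09 Å (bond order 0.57). The 284 steps of its class, computed alike, have a median of 46% for how far the breaking bond has come at the saddle point, and eight of ten lie between 44% and 50%; here it is 44%: this step lies at the lower edge of that span, within a point of its end. Up to a reaction energy of -6.2 kcal/mol, their median, these steps make up the more downhill half, with saddle points at a median of 45%; the other half at 47%: in this class the bonds have come less far at the saddle points of the more downhill steps; this step is of the more downhill half. Its class beside two others computed alike, in the order of their median reaction energies; each gives that median and the median of how far the bonds have come at the saddle points: an epoxidation of an alkene by a peracid (the Prilezhaev reaction), 120 steps: -52.6 kcal/mol, 28%; a six-electron ring closure of a dienylketene to a cyclohexa-2,4-dienone, 94 steps: -28.2 kcal/mol, 28%; this step's class, 284 steps: -6.2 kcal/mol, 46%. A next step of this step's class has 4 points to allow for around the class's median: eight of ten or more of its steps keep within that; less far the more downhill that next step is.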